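`[H]/N=[C:3](\C)[C:4](=C)[N:5]=[CH2:9]`

Two bonds have to change places here: C3-N5 forms and C4-C3 breaks. In the starting material `[H]/N=[C:3](\C)[C:4](=C)[N:5]=[CH2:9]` the imine carbon C3, which carries a methyl group, is attached to the vinylic carbon C4, and C4 in turn carries the nitrogen N5 of a methylene imine. In the product `[H]/N=[C:3](\C)[N+:5](=[CH2:9])[C-:4]=C` the imine carbon has moved over from C4 to N5. As drawn, N5 now has a positive formal charge and C4 a negative one, so a neutral molecule turns into one with separated charges. The whole event reads `[H]/N=[C:3](\C)[C:4](=C)[N:5]=[CH2:9]>>[H]/N=[C:3](\C)[N+:5](=[CH2:9])[C-:4]=C`. At the saddle point the reacting atoms C3, C4 and N5 form a ring of three atoms, with the migrating carbon bridging the two atoms it travels between.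

What does such a shift cost, and what is the energy of the charge-separated product against the starting material? And, for anyone who wants to quote the answer, how much does the number move when the method is changed? One convention comes before any value: energies are given in electronic energy at B3LYP-D3(BJ)/def2-SVP in the gas phase, unless something else is named, and a barrier is counted from the minimum at the reactant end of the path. The saddle point and the minima on both sides were optimised at that level, and every other method is a single point on those structures.

For the climb, the calculation gives a barrier of 75.6 kcal/mol in electronic energy above the minimum at the reactant end of the path at B3LYP-D3(BJ)/def2-SVP in the gas phase. For the product it gives a reaction energy of 48.2 kcal/mol in electronic energy between the minima at the two ends of the path at B3LYP-D3(BJ)/def2-SVP in the gas phase.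

Now the other methods, one functional after another. The closest relative by name comes next, and going from B3LYP-D3(BJ)/def2-SVP to B3LYP/def2-SVP//B3LYP-D3(BJ)/def2-SVP, in electronic energy in the gas phase, moves the barrier, counted from the minimum at the reactant end of the path, by 0.7 kcal/mol, which counts as about the same. Its value for the product is a reaction energy of 48.2 kcal/mol in electronic energy between the minima at the two ends of the path at B3LYP/def2-SVP//B3LYP-D3(BJ)/def2-SVP in the gas phase.

With the next functional, going from B3LYP-D3(BJ)/def2-SVP to M06-2X/def2-TZVP//B3LYP-D3(BJ)/def2-SVP, in electronic energy in the gas phase, raises the barrier, counted from the minimum at the reactant end of the path, by 2.1 kcal/mol. For the product the calculation then gives a reaction energy of 51.0 kcal/mol in electronic energy between the minima at the two ends of the path at M06-2X/def2-TZVP//B3LYP-D3(BJ)/def2-SVP in the gas phase.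

With the remaining functional, going from B3LYP-D3(BJ)/def2-SVP to ωB97M-V/def2-TZVP//B3LYP-D3(BJ)/def2-SVP, in electronic energy in the gas phase, raises the barrier, counted from the minimum at the reactant end of the path, by 4.8 kcal/mol. The product then comes out with a reaction energy of 52.6 kcal/mol in electronic energy between the minima at the two ends of the path at ωB97M-V/def2-TZVP//B3LYP-D3(BJ)/def2-SVP in the gas phase.

Set side by side for this one saddle point, with the saddle point and the minima on both sides kept as optimised at B3LYP-D3(BJ)/def2-SVP, the barrier in electronic energy above the minimum at the reactant end of the path in the gas phase comes to 74.8 kcal/mol at B3LYP/def2-SVP, 77.7 kcal/mol at M06-2X/def2-TZVP, 80.3 kcal/mol at ωB97M-V/def2-TZVP and 75.6 kcal/mol at B3LYP-D3(BJ)/def2-SVP.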